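Let us put the step on the board: `c1csc([C:1]#[N+:5][O-:3])c1.c1coc([CH:7]=[S:9])n1>>c1csc([C:1]2=[N:5][O:3][C@@H:7](c3ncco3)[S:9]2)c1`. C1 carries a thiophene ring through the ring carbon next to sulfur, and it is triply bonded to N5, which bears the formal positive charge and holds O3 with the formal negative charge. On the other partner, C7 carries one hydrogen and an oxazole ring through the ring carbon between oxygen and nitrogen, and it is doubly bonded to S9. As drawn, from left to right, this step is a 1,3-dipolar cycloaddition of a nitrile oxide to a thiocarbonyl group. C1-S9 forms and O3-C7 forms, C1-N5 drops to a double bond, and S9-C7 drops to a single bond. The product holds a new ring of five atoms.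

Now the questions about the saddle point between these two ends. How high is it? In which kind of energy do we quote it, and from which starting point do we count?

The setting, unless another is named: electronic energy, ωB97M-V/def2-TZVP//B3LYP-D3(BJ)/def2-SVP, the gas phase, with a barrier measured from the separated molecules. Our opening number is a barrier of 3.1 kcal/mol in electronic energy above the separated molecules at ωB97M-V/def2-TZVP//B3LYP-D3(BJ)/def2-SVP in the gas phase.

Next we walk through the kinds of energy. With zero-point energy in the count, the calculation has a barrier of 3.4 kcal/mol in electronic energy with zero-point energy above the separated molecules at ωB97M-V/def2-TZVP//B3LYP-D3(BJ)/def2-SVP in the gas phase. The barrier, counted from the separated molecules, moves by 0.3 kcal/mol when electronic energy with zero-point energy takes the place of electronic energy at B3LYP-D3(BJ)/def2-SVP in the gas phase: the two values count as about the same. Enthalpy brings a barrier of 3.2 kcal/mol in enthalpy above the separated molecules at ωB97M-V/def2-TZVP//B3LYP-D3(BJ)/def2-SVP in the gas phase. The barrier, counted from the separated molecules, moves by 0.1 kcal/mol when enthalpy takes the place of electronic energy at B3LYP-D3(BJ)/def2-SVP in the gas phase: the two values count as about the same. Then comes free energy, with a barrier of 15.5 kcal/mol in free energy (harmonic, 1 atm) above the separated molecules at ωB97M-V/def2-TZVP//B3LYP-D3(BJ)/def2-SVP in the gas phase. The barrier, counted from the separated molecules, rises by 12.4 kcal/mol when free energy (harmonic, 1 atm) takes the place of electronic energy at B3LYP-D3(BJ)/def2-SVP in the gas phase. The treatment of low modes is our next stop, and there we write down a barrier of 16.9 kcal/mol in free energy (low modes after Grimme, 1 atm) above the separated molecules at ωB97M-V/def2-TZVP//B3LYP-D3(BJ)/def2-SVP in the gas phase.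

The standard state of a free energy for dissolved species fixes the concentration at which every species is counted, a set amount per volume in place of a set pressure. On that footing the harmonic treatment stands at a barrier of 13.6 kcal/mol in free energy (harmonic, 1 M) above the separated molecules at ωB97M-V/def2-TZVP//B3LYP-D3(BJ)/def2-SVP in the gas phase. The low-mode treatment stands at a barrier of 15.0 kcal/mol in free energy (low modes after Grimme, 1 M) above the separated molecules at ωB97M-V/def2-TZVP//B3LYP-D3(BJ)/def2-SVP in the gas phase.

Where else can the count begin? The two partners also form a complex, and that gives us a second zero. Counted from the complex of the two partners the barrier in electronic energy at B3LYP-D3(BJ)/def2-SVP in the gas phase is 8.9 kcal/mol higher than counted from the separated molecules. The depth of the complex is no sharp number here: in a double-zeta basis close partners borrow each other's basis functions, and that lowers both the complex and the transition state by a few kcal/mol against the separated molecules.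

We now take the complex as the zero for the remaining barriers. Our board then carries a barrier of 9.5 kcal/mol in electronic energy above the complex of the two partners at ωB97M-V/def2-TZVP//B3LYP-D3(BJ)/def2-SVP in the gas phase. In free energy the climb comes out as a barrier of 10.9 kcal/mol in free energy (harmonic, 1 M) above the complex of the two partners at ωB97M-V/def2-TZVP//B3LYP-D3(BJ)/def2-SVP in the gas phase.

And where does the step lead? The calculation reports a -25.1 kcal/mol reaction energy in electronic energy between the minima at the two ends of the path at B3LYP-D3(BJ)/def2-SVP in the gas phase. The path closes with a -38.1 kcal/mol reaction energy in electronic energy between the minima at the two ends of the path at ωB97M-V/def2-TZVP//B3LYP-D3(BJ)/def2-SVP in the gas phase.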